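Notes on this step, from the start. The forecaster could see the two structures, the bonds that change, the level, the medium and the question asked. It could see no number from the calculation.

Here is the step as drawn: `FC(F)c1cccc[n:9]1.C[C:4](=[O:5])[O:8][OH:3]>>FC(F)c1cccc[n+:9]1[O-:3].C[C:4]([OH:5])=[O:8]`.

The step drawn here, read from left to right, is an oxidation of a pyridine at nitrogen to its N-oxide by a peracid.

Partner A is `FC(F)c1cccc[n:9]1`, which bears N9, and partner B is `C[C:4](=[O:5])[O:8][OH:3]`, which bears O3, C4, O5, H3 and O8.

Reading the drawing: partner A carries a difluoromethyl group on the ring carbon next to N9. Partner B has a methyl group on C4, O5 double-bonded to C4, O8 joining C4 to O3, and H3 on O3. On the product side N9 bears a positive formal charge and O3 a negative one, the former H3 sits on O5, and C4 keeps its methyl group. N9-O3 forms, H3-O5 forms, O3-H3 breaks and O3-O8 breaks. In the same step C4-O5 drops to a single bond and O8-C4 rises to a double bond.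

The forecaster reasoned that the lone pair on N9 would push into the antibonding orbital of the weak O3-O8 bond. It reasoned that O3 would move onto N9 as H3 slid across to O5. The forecaster argued that the difluoromethyl group would pull down the energy of that lone pair by induction and would obstruct the approach of partner B. Both effects should push the barrier up. The forecaster judged that the weak bond and the internal proton shift would keep the step from being very demanding.

At the saddle point O3-O8 should be stretched a good deal and still be short of broken. H3 should still sit mainly on O3 and should reach toward O5 across a gap. The forecaster thought the proton shift would finish past the saddle point. The new N9-O3 bond should be only partly formed. The forecaster concluded that this balance of a lengthened O3-O8 and an incomplete proton transfer would make the transition state central.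

Now the calculation. The path runs in one stage, with a single imaginary frequency of 427i cm-1.

How high is the climb? What follows is electronic energy at ωB97M-V/def2-TZVP on geometries from B3LYP-D3(BJ)/def2-SVP in the gas phase wherever nothing else is named, with each barrier counted from the separated molecules. In the calculation, the barrier in electronic energy above the separated molecules in the gas phase, always with the saddle point and the minima on both sides as optimised at B3LYP-D3(BJ)/def2-SVP, comes to 13.6 kcal/mol at B3LYP-D3(BJ)/def2-SVP, 15.9 kcal/mol at B3LYP-D3(BJ)/def2-TZVP, 26.6 kcal/mol at M06-2X/6-31G(d), 19.6 kcal/mol at PBE0-D3(BJ)/def2-TZVP and 24.7 kcal/mol at ωB97M-V/def2-TZVP. The blind forecast of 18.0 kcal/mol for the barrier in electronic energy above the separated molecules at ωB97M-V/def2-TZVP//B3LYP-D3(BJ)/def2-SVP in the gas phase was 6.7 kcal/mol too low.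

For the step as a whole the calculation reaches a reaction energy in electronic energy between the separate, relaxed molecules of the two sides at ωB97M-V/def2-TZVP//B3LYP-D3(BJ)/def2-SVP in the gas phase that comes to -20.2 kcal/mol.

What does the climb cost each partner? The saddle point splits into two distorted partners: the 1.4 kcal/mol of electronic energy to distort partner A, the 34.8 kcal/mol of electronic energy to distort partner B and the electronic interaction energy of -22.6 kcal/mol between them add up to the barrier of 13.6 kcal/mol in electronic energy above the separated molecules at B3LYP-D3(BJ)/def2-SVP in the gas phase.

What do the surroundings do? Going from the gas phase to a conductor-like polarizable continuum model of acetonitrile at B3LYP-D3(BJ)/def2-SVP, in electronic energy, lowers the barrier, counted from the separated molecules, by 4.1 kcal/mol. For the other solvent, going from the gas phase to a conductor-like polarizable continuum model of toluene at B3LYP-D3(BJ)/def2-SVP, in electronic energy, lowers the barrier, counted from the separated molecules, by 2.1 kcal/mol.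

On to the geometry of the changing bonds. The optimised structures have O3-O8 at 1.43 Å at the reactant end of the path and O3-O8 at 1.91 Å at the transition state. The forecast of 1.88 Å for O3-O8 was 0.03 Å too short, which counts as a hit.

Now the proton and its two oxygens. The saddle point has O3-H3 at 1.03 Å and H3-O5 at 1.54 Å. The forecast of 1.65 Å for H3-O5 was 0.11 Å too long.

The bond to nitrogen comes next: the path runs through N9-O3 at 1.80 Å and ends with N9-O3 at 1.29 Å at the product end of the path.

Where does the charge go? The charges are IAO charges and the bond orders are of Wiberg's kind, in the IAO basis, at B3LYP-D3(BJ)/def2-SVP. Between the partners, partner A has given up 0.44 e of charge at the transition state, and partner B has taken up 0.44 e of charge at the transition state. Atom by atom, the calculation has N9 with a charge of -0.24 e at the reactant end of the path and N9 with a charge of -0.03 e at the transition state. The transferred oxygen shows O3 with a charge of -0.37 e at the reactant end of the path and O3 with a charge of -0.38 e at the transition state. On the acid side the structures have O8 with a charge of -0.18 e at the reactant end of the path and O8 with a charge of -0.40 e at the transition state.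

Which bonds carry the imaginary mode? Of the stretching of the four forming and breaking bonds in the imaginary mode, O3-O8 makes up 46%, and of the stretching of the four forming and breaking bonds in the imaginary mode, N9-O3 makes up 44%.

Last question: how far has each bond come? The saddle point has an N9-O3 bond order of 0.51 at the transition state and an O3-O8 bond order of 0.43. O3-O8 has covered 55% of the way to its product bond order, and N9-O3 has covered 39% of the way to its product bond order. For the proton, H3-O5 has covered 28% of the way to its product bond order, and O3-H3 has covered 7% of the way to its product bond order. On average the four forming and breaking bonds stand at 32% of their change in bond order. The blind forecast that the transition state would be central does not hold: this is an early transition state.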